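What sits on the atoms that react? Here is the reaction as drawn: `[cH:10]1[cH:9][n:11][n:5][cH:2][n:4]1.CS[CH:8]=[CH2:3]>>CS[C@@H:8]1[C@@H:2]2[N:5]=[N:11][C@@H:9]([CH:10]=[N:4]2)[CH2:3]1`. C2 has a nitrogen on each side, N4 and N5. C9 has N11 on one side and C10 on the other, and each of these two ring carbons carries one hydrogen. On the alkene, the methylthio group stands on C8, and C3 is a methylene end with nothing on it but hydrogen. Which bonds must change? Two bonds form, C9-C3 and C2-C8, and C3-C8 drops to a single bond. In the drawn product N5 and N11 are joined by a double bond, and so are C10 and N4. Nothing leaves in the step as drawn: all six ring atoms are still in the product.

The step drawn here, read from left to right, is a Diels-Alder reaction of an azine with an alkene.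

The forecaster reasoned that the three ring nitrogens would make the ring the electron-poor partner and the sulfur-bearing alkene the electron-rich one. The forecaster argued that sulfur would push electron density onto C3. It inferred that C9-C3 should change before C2-C8, because C8 would make a poor nucleophile. The forecaster concluded that the two bonds would be coupled enough to leave no intermediate, so the path should run in one stage. The forecaster judged that a good electronic match would keep the barrier moderate, while the flat ring would have to lose some stabilisation. A central transition state was expected as well.

Each of these claims now goes to the calculation. What follows is electronic energy at B3LYP-D3(BJ)/def2-SVP in the gas phase wherever nothing else is named, with each barrier counted from the complex of the two partners. By bond order is meant the Wiberg bond order in the IAO basis, by charge the IAO charge.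

How far is C9 from C3, and C2 from C8? At 1% of the stretch of the path in which the bonds change the electronic energy at B3LYP-D3(BJ)/def2-SVP in the gas phase is 10.2 kcal/mol above the complex of the two partners, with C9-C3 at 2.59 Å (bond order 0.05), C2-C8 at 2.70 Å (0.05).

Where does the transition state lie? The transition state lies at 52% of the stretch of the path in which the bonds change. How far have the bond changes come there? The blind forecast that the transition state would be central holds: judged by how far the bond changes have come at the transition state, 43% on average (under 40% early, over 60% late), the transition state is central; the per cent of the stretch says where it lies on the way, which is another measure.

How high is that saddle point? The climb comes out as a barrier of 27.8 kcal/mol in electronic energy above the complex of the two partners at ωB97M-V/def2-TZVP//B3LYP-D3(BJ)/def2-SVP in the gas phase. The path's own profile shows a barrier of 25.5 kcal/mol in electronic energy above the complex of the two partners at B3LYP-D3(BJ)/def2-SVP in the gas phase. The blind forecast of 21.0 kcal/mol for the barrier in electronic energy above the complex of the two partners at B3LYP-D3(BJ)/def2-SVP in the gas phase lies 4.5 kcal/mol under the calculated value.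

Which of C9-C3 and C2-C8 moves first? The blind forecast that C9-C3 would change before C2-C8 along the path has the numbers leaning in its favour: they put C9-C3 ahead, though not by enough on every measure for a firm call.

Back to C9-C3 and C2-C8, past the saddle point. At 75% of the stretch of the path in which the bonds change the electronic energy at B3LYP-D3(BJ)/def2-SVP in the gas phase is 17.1 kcal/mol above the complex of the two partners, with C9-C3 at 1.77 Å (bond order 0.79), C2-C8 at 2.02 Å (0.60). The point at 75% of that stretch is not the path's end: its energy stands 22.8 kcal/mol above the minimum at the product end of the path. The calculation gives a -5.7 kcal/mol reaction energy in electronic energy between the minima at the two ends of the path at B3LYP-D3(BJ)/def2-SVP in the gas phase.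

How many stages did all of this take? The blind forecast that the path would run in one stage holds: the path has a single stage. On the same geometries the more reliable ωB97M-V/def2-TZVP gives this step a reaction energy of -11.2 kcal/mol.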